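`O=[C:7]=[CH:5]Cl.Clc1ccccc1[CH:8]=[O:1]`

Look at what sits on the carbons that react. C5 carries one chlorine and one hydrogen, and it is double-bonded to C7. C7 has no hydrogen: its two neighbours are C5 and its own oxygen, and it is double-bonded to both. This molecule is chloroketene, `O=[C:7]=[CH:5]Cl`. Its partner is a benzaldehyde with a chlorine on the ring, `Clc1ccccc1[CH:8]=[O:1]`. C8 is the aldehyde carbon. It carries one hydrogen and the benzene ring, and it is double-bonded to O1. The ring chlorine stands ortho to the aldehyde group, on the ring carbon next to the one joined to C8. That gives two chlorines in the pair of molecules: one directly on a reacting carbon, C5, and one out on the benzene ring.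

The whole change, as drawn, is `O=[C:7]=[CH:5]Cl.Clc1ccccc1[CH:8]=[O:1]>>O=[C:7]1[C@H:5](Cl)[C@@H:8](c2ccccc2Cl)[O:1]1`. The new bond C5-C8 forms between the chlorine-bearing carbon of the ketene and the aldehyde carbon, and the new bond C7-O1 forms between the middle carbon of the ketene and the aldehyde oxygen. In the same step, C5-C7 drops to a single bond and C8-O1 drops to a single bond.

The product, `O=[C:7]1[O:1][C@H:8](c2ccccc2Cl)[C@H:5]1Cl`, is a lactone built on a four-membered ring of three carbons and one oxygen. Every group stays on the atom that brought it. C7 keeps its oxygen, now as the carbonyl group of the lactone, and O1 is the ring oxygen. C5 keeps its chlorine and its hydrogen. C8 keeps its hydrogen and the chlorine-bearing benzene ring, with the ring chlorine still ortho. The chlorine on C5 and the benzene ring on C8 therefore end up on neighbouring ring atoms, and both of these carbons are stereocentres as drawn.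

This reaction's class has a card, which rests on 40 reactions of our own computing; each is, as drawn, a [2+2] cycloaddition of a ketene with a carbonyl compound to a beta-lactone, and has a path that joins its two ends; all of them pair a monosubstituted ketene with an aromatic aldehyde; this reaction, of which the same holds, is not among them. The level is ωB97M-V/def2-TZVP//B3LYP-D3(BJ)/def2-SVP in the gas phase, the energies are electronic, and a barrier counts from the separated molecules. The card's median barrier, 19.0 kcal/mol, serves as the estimate for this reaction; eight of ten of the card's barriers lie between 12.4 kcal/mol and 24.0 kcal/mol. The card's test on itself: each member is left out in turn and given the median of the others; the mean absolute error is 3.7 kcal/mol, and 30% of the estimates lie within two kcal/mol. Computed for this reaction itself, the barrier is 15.1 kcal/mol. This barrier lies inside the span in which eight of ten of the card's barriers lie. The estimate missed by 3.9 kcal/mol, too high; that is about as large as the card's mean error of 3.7 kcal/mol. At the saddle point, for C5-C8 the card's middle eight tenths run from 2.45 Å to 2.60 Å; the median of all, 2.54 Å, is the estimate; the calculated length, 2.61 Å, lies 0.07 Å from it; for C7-O1 the card's middle eight tenths run from 1.62 Å to 1.78 Å; the median of all, 1.70 Å, is the estimate; the calculated length, 1.64 Å, lies 0.06 Å from it. Of the two forming bonds, estimate and calculation have the same one as the longer: C5-C8. Judged by how far the bond changes have come, the transition state is early.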